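A: On seeing `C=[C:6]([NH:5]C)[C:9](N)=[C:7](C)C` drawn beside `C=[C:6]1[C-:9](N)[C:7](C)(C)[N@@H+:5]1C`, the forecaster thought of an amine nitrogen adding to an alkene carbon within one molecule. As drawn, N5-C7 forms, a ring of four atoms appears, N5 takes the formal positive charge and C9 the formal negative one.

B: What did that suggest for the cost?

A: The forecaster reasoned that the whole price would be the small ring plus the separation of charge. It argued that no surrounding medium would cushion the two charges. It judged that C7 with its two methyl groups should be a poor place for a nitrogen to attack. The forecaster assumed that the amino group on C9 would unsettle a negative charge there, and it thought that the methylene group on C6 could spread that charge a little. In the forecaster's view the lone pair of N5 would already be shared with the neighbouring double bond and should be a weakened nucleophile.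

B: And the saddle point?

A: With a costly product, the forecaster expected a very large barrier. It pictured a transition state that would lie near the product. The new bond should then be close to a stretched single bond.

B: Then the geometry. Where does the new bond stand?

A: The optimised saddle point, whose reacting atoms make a ring of four, has an N5-C7 distance of 1.83 Å at the transition state. Its end value is an N5-C7 distance of 1.57 Å at the product end of the path. On that length, the blind forecast of 1.80 Å for N5-C7 at the transition state was 0.03 Å too short, which counts as a hit.

B: How far has the bonding come along?

A: A convention to begin with: bond orders are Wiberg bond orders in the IAO basis and charges are IAO charges, at B3LYP-D3(BJ)/def2-SVP. The calculation finds a bond order of 0.60 for N5-C7 at the transition state, and N5-C7 stands at 70% of its change in bond order. The neighbouring bonds show a bond order of 1.12 for C9-C7 and a bond order of 1.32 for C9-C6.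

B: Do the charges move as well?

A: N5 goes from a charge of -0.33 e on N5 at the reactant end of the path to a charge of -0.17 e on N5 at the transition state. C7 goes from a charge of -0.05 e on C7 at the reactant end of the path to a charge of 0.18 e on C7 at the transition state.

B: Is there any pause on the way?

A: The path runs in one stage. As for the place of the saddle point, the blind forecast that the transition state would be late holds: the saddle point is late.

B: Now the energies. How are they counted?

A: Throughout, energies are given in electronic energy at M06-2X/def2-TZVP//B3LYP-D3(BJ)/def2-SVP in the gas phase, unless something else is named, and a barrier is counted from the minimum at the reactant end of the path. The product end of the path brings a reaction energy in electronic energy between the minima at the two ends of the path at M06-2X/def2-TZVP//B3LYP-D3(BJ)/def2-SVP in the gas phase that comes to 54.6 kcal/mol.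

B: How high is the climb?

A: Ring closure meets a 63.9 kcal/mol barrier in electronic energy above the minimum at the reactant end of the path at M06-2X/def2-TZVP//B3LYP-D3(BJ)/def2-SVP in the gas phase. The blind forecast of 42.0 kcal/mol for the barrier in electronic energy above the minimum at the reactant end of the path at M06-2X/def2-TZVP//B3LYP-D3(BJ)/def2-SVP in the gas phase was 21.9 kcal/mol too low.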